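Let us put the step on the board: `CC[N:4]1CCC2(C=Cc3ccc4ccccc4c3O2)CC1.Fc1ccc([CH2:3][Br:6])cc1>>CC[N@+:4]1([CH2:3]c2ccc(F)cc2)CC[C@@]2(C=Cc3ccc4ccccc4c3O2)CC1.[Br-:6]`.

The forecaster pictured N4 attacking C3 from the back side and displacing bromide in one concerted act. The forecaster reasoned that two neutral molecules become an ion pair here. It argued that the transition state should pay for that charge separation on its own. It expected a transition state with the new bond substantially formed.

The forecaster thought the aromatic ring should ease the barrier by conjugating with the flattening C3. The nitrogen was thought to be a good, polarisable donor. The forecaster reasoned that dispersion attraction between the partners should offset part of the electronic barrier. It argued that joining two molecules into one should then add a further free-energy penalty.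

The forecaster reasoned that bromide is a good leaving group, so C3-Br6 should be clearly stretched. The forecaster thought the ethyl group on N4 should lengthen the forming bond slightly. It expected N4-C3 to stay well above its final length.

Back to what the drawing itself says. In kind, the step is a displacement of halide from an alkyl halide by a tertiary amine. N4 sits in a six-membered ring and bears an ethyl group. C3 stands between the fluorinated ring and Br6. On the board, N4-C3 forms and C3-Br6 breaks. In the product N4 carries a positive charge, and bromide stands apart as the counterion.

Now we leave the drawing and turn to the calculation. The source of both geometries and energies is a neural network potential, OrbMol v2. Energies are gas-phase free energy (low modes after Grimme, at 298 K and 1 atm), counted from the isolated molecules, where nothing else is named.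

How high is the climb? We write down a 35.4 kcal/mol barrier for this step. The blind forecast of 26.0 kcal/mol for the barrier was 9.4 kcal/mol too low. The barrier is that of one initial conformer.

Next we sketch the saddle point itself. Around C3 the computation gives N4-C3-Br6 at 159° at the saddle. Charges and Wiberg bond orders are from GFN2-xTB. On the two changing bonds we note a bond order of 0.35 for N4-C3 in the transition state and a bond order of 0.45 for C3-Br6.

Now the lengths, bromine side on the left of the board. Here we note a C3-Br6 separation of 1.96 Å at the path's start and C3-Br6 at 2.58 Å in the transition state. The guess of 2.55 Å for C3-Br6 ended up 0.03 Å too short.

On the right of the board goes the nitrogen side, with N4-C3 of length 1.53 Å at the product end of the path and N4-C3 at 2.01 Å in the transition structure. The guess of 2.10 Å for N4-C3 turned out 0.09 Å too long. The potential imitates ωB97M-V with def2-TZVPD.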